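`Clc1ccc([CH:1]=[N+:6]=[N-:4])cc1.FC(F)[C:3]#[CH:9]>>FC(F)[C:3]1=[CH:9][N:4]=[N:6][C@H:1]1c1ccc(Cl)cc1`

`Clc1ccc([CH:1]=[N+:6]=[N-:4])cc1.N#CC[C:3]#[CH:9]>>N#CC[C:3]1=[CH:9][N:4]=[N:6][C@@H:1]1c1ccc(Cl)cc1`

As drawn, from left to right, either reaction is a 1,3-dipolar cycloaddition of a diazo compound to an alkyne.

Both members start from the same diazo compound, in which C1 carries one hydrogen and a para-chlorophenyl ring and is joined by a double bond to N6. N6 bears the formal positive charge and is joined in turn to the terminal N4, which bears the formal negative charge. The partner in each member is a terminal alkyne: C9 carries a hydrogen, and C3 is triply bonded to C9 and carries the substituent. Two bonds form in each reaction: C1-C3 joins the diazo carbon to the substituted alkyne carbon, and N4-C9 joins the terminal nitrogen to the alkyne carbon that bears the hydrogen. No bond breaks. C1-N6 drops to a single bond, and C3-C9 drops to a double bond. The one group that is changed is the substituent on C3. In the difluoromethyl member it is a carbon with two fluorines and one hydrogen; in the cyanomethyl member it is a methylene carbon carrying a cyano group. In both members the group stands directly on C3, an atom that gains a bond. Each product is a ring of five atoms, linked in the order C1, C3, C9, N4, N6. The ring has double bonds at C3-C9 and N4-N6, carries no formal charges, and has a saturated C1 bearing hydrogen and the chlorophenyl ring.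

The numbers compared are electronic energies at B3LYP-D3(BJ)/def2-SVP; the zero of both barriers is the separated molecules; each structure is the one optimised in the gas phase, with the solvent model added by a single-point calculation; gaps of 1.0 kcal/mol or less are left uncalled.

For the difluoromethyl member the barrier in the gas phase is 7.3 kcal/mol, for the cyanomethyl member it is 9.1 kcal/mol; the gap is 1.8 kcal/mol, and the lower barrier is the difluoromethyl member's.

In a conductor-like polarizable continuum model of acetonitrile the barrier is 9.5 kcal/mol for the difluoromethyl member and 12.7 kcal/mol for the cyanomethyl member; the difluoromethyl member's is the lower by 3.2 kcal/mol.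

With the change of medium the difluoromethyl member's barrier moves by +2.2 kcal/mol and the cyanomethyl member's by +3.6 kcal/mol; taken as the cyanomethyl member's barrier less the difluoromethyl member's, the gap is +1.8 kcal/mol in the gas phase and +3.2 kcal/mol in the conductor-like model of acetonitrile, a move of 1.4 kcal/mol.

Taking the counted pairs of the class together, 326 pairs of 312 reactions, barriers move by 1.5 kcal/mol in the median, gaps by 0.6 kcal/mol, each taken without its sign; in eight of ten pairs the gap moves by 1.4 kcal/mol at most; of the 225 pairs whose gap is called in the gas phase, the order in the conductor-like model of acetonitrile is the same in 203, the reverse in 1 and too close to call in 21; this pair is among those counted.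

If a further pair of this class is in question, the gap in the conductor-like model of acetonitrile is usually found within 1.4 kcal/mol of the gap in the gas phase; the barriers themselves move at least twice as far: 1.5 kcal/mol in the median against 0.6 kcal/mol; what is counted is what the change of medium does to a pair's gap, not the error of the continuum model.

This pair's own move of the gap, 1.4 kcal/mol, lies within the 1.4 kcal/mol that covers eight cases of ten; the difluoromethyl member has the lower barrier in the gas phase and in the conductor-like model of acetonitrile alike: the order holds.

How often such an estimate holds was counted on some computed cases of the class; for further cases it may hold less often.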